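`CC(=O)OC[C:4]1=[C:6](C#N)[C@@H:1]2O[C@H:7]1[CH:9]=[CH:5]2`

Reading the drawing first. C6 carries the cyano group, and C4 carries a methylene arm that ends in the ester group; a double bond joins C4 to C6. C1 sits next to C6, and C7 sits next to C4. C1 and C7 are the two bridgeheads: each holds one hydrogen and the bridging oxygen. C1 also holds C5, and C7 also holds C9. A second double bond joins C5 to C9, and those two carbons carry only hydrogen as substituents.

The step as drawn: `CC(=O)OC[C:4]1=[C:6](C#N)[C@@H:1]2O[C@H:7]1[CH:9]=[CH:5]2>>CC(=O)OC[c:4]1[c:6](C#N)[cH:1]o[cH:7]1.[CH:5]#[CH:9]`.

The step drawn here, read from left to right, is a retro-Diels-Alder loss of an alkyne from a 7-oxanorbornadiene to a furan.

Two bonds break, C1-C5 and C7-C9. C5 and C9 leave as one two-carbon molecule.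

From these structures the forecaster reasoned that both bonds would lengthen in one transition state with no intermediate. It expected an uneven stretch all the same, with C1-C5 running ahead of C7-C9. It reasoned that character developing at C1 would spread into the double bond between C4 and C6 and onto the cyano group, but the last part is mistaken: such character can reach C4, but not a group on C6, the middle carbon of that allyl unit. It judged the arm near C7 to be only a weakly perturbing group. The forecaster expected the transition state roughly midway along the path. It reasoned that the furan being formed and the oxygen bridge would keep the barrier down, and it thought the cyano group should lower it a little further.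

Now along the path, from the reactant end. Unless something else is named, an energy here is an electronic energy at B3LYP-D3(BJ)/def2-SVP in the gas phase, and a barrier is counted from the minimum at the reactant end of the path. The bond orders are of Wiberg's kind, in the IAO basis and the charges are IAO charges.

Start with C1-C5 and C7-C9 near the reactant end: at 4% of the stretch of the path in which the bonds change the electronic energy at B3LYP-D3(BJ)/def2-SVP in the gas phase is 7.3 kcal/mol above the minimum at the reactant end of the path, with C1-C5 at 1.61 Å (bond order 0.93), C7-C9 at 1.72 Å (0.88).

Where does the transition state lie? The transition state comes at 53% of the stretch of the path in which the bonds change. The same two bonds, C1-C5 and C7-C9, at that point: at 53% of the stretch of the path in which the bonds change the electronic energy at B3LYP-D3(BJ)/def2-SVP in the gas phase is 38.3 kcal/mol above the minimum at the reactant end of the path, with C1-C5 at 2.07 Å (bond order 0.43), C7-C9 at 2.24 Å (0.34). The blind forecast that the transition state would be central does not hold: judged by how far the bond changes have come, the transition state is late.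

Do C1-C5 and C7-C9 change together or one after the other? C1-C5 is half changed at 49% of the stretch of the path in which the bonds change, and C7-C9 is half changed at 43% of that stretch. The blind forecast that C1-C5 would change before C7-C9 along the path has the numbers leaning against it: they put C7-C9 ahead, though not by enough on every measure for a firm call. On the shape of the path, the forecast that the path would run in one stage holds: the path runs in one stage.

How high is the climb? In the calculation it comes out as a 43.3 kcal/mol barrier in electronic energy above the minimum at the reactant end of the path at ωB97M-V/def2-TZVP//B3LYP-D3(BJ)/def2-SVP in the gas phase. The path itself has a 38.3 kcal/mol barrier in electronic energy above the minimum at the reactant end of the path at B3LYP-D3(BJ)/def2-SVP in the gas phase. The blind forecast of 31.0 kcal/mol for the barrier in electronic energy above the minimum at the reactant end of the path at B3LYP-D3(BJ)/def2-SVP in the gas phase was 7.3 kcal/mol too low.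

Finally, the point at 53% of the stretch of the path in which the bonds change is not the path's end: its energy stands 26.7 kcal/mol above the minimum at the product end of the path. The calculation puts the whole step at an 11.6 kcal/mol reaction energy in electronic energy between the minima at the two ends of the path at B3LYP-D3(BJ)/def2-SVP in the gas phase.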